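`CC(=O)[N-:4]/[N+:8](C)=[N:7]/C.C/[CH:5]=[CH:6]\C>>CC(=O)[N:4]1[N:8](C)[N:7](C)[C@@H:5](C)[C@H:6]1C`

`C/[N:7]=[N+:8](\C)[N-:4]C.C/[CH:5]=[CH:6]\C>>C[N:7]1[N:8](C)[N:4](C)[C@H:6](C)[C@@H:5]1C`

One class holds both reactions shown: taken from left to right as drawn, either one is a 1,3-dipolar cycloaddition of an azimine to an alkene.

Both reactions, the acetyl member and the methyl member alike, have two separate molecules on the left-hand side and one molecule on the right-hand side. The left-hand side holds an open chain of three nitrogen atoms and an alkene. In the chain, N7 is joined to N8 by a double bond and N8 to N4 by a single bond; N8 bears a positive formal charge and N4 a negative one, and N7 and N8 each carry a methyl group. The alkene is a butene, with the double bond C5-C6 and a methyl group on each of these two carbons. The right-hand side is a saturated five-membered ring, running N4, N8, N7, C5, C6 and back to N4, with no formal charges. Two bonds form: N7-C5 and N4-C6. N7-N8 and C5-C6 each drop to a single bond. The one group that changes from member to member stands on N4: an acetyl group, bound through its carbonyl carbon, in the acetyl member, and a methyl group in the methyl member. On both sides of each reaction this group sits directly on N4, the nitrogen of the new bond N4-C6.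

Neither the kind of energy nor the level changes: each number is an electronic reaction energy at B3LYP-D3(BJ)/def2-SVP; for both members the reaction energy is taken between the separate, relaxed molecules of the two sides, right-hand side less left-hand side; the same structures, those optimised in the gas phase, are used in both media; reaction energies are ranked with their signs, the more negative being the lower, and not ranked at 1.0 kcal/mol or less apart. For the reaction energy in the gas phase the calculation returns -48.6 kcal/mol for the acetyl member and -31.0 kcal/mol for the methyl member: a difference of 17.6 kcal/mol, and the acetyl member lies lower. The acetyl member's reaction energy in a conductor-like polarizable continuum model of toluene amounts to -45.8 kcal/mol, the methyl member's to -28.9 kcal/mol: a difference of 16.9 kcal/mol, and the acetyl member lies lower. The difference, the methyl member's reaction energy less the acetyl member's, is what a formal exchange would cost or give: the methyl member's reaction forwards together with the acetyl member's backwards. The step from the gas phase to the conductor-like model of toluene changes the reaction energy of the acetyl member by +2.8 kcal/mol and that of the methyl member by +2.1 kcal/mol; that takes the difference from +17.6 kcal/mol to +16.9 kcal/mol: a change of 0.7 kcal/mol. The count for this class covers 300 pairs built from 222 reactions: this change of medium shifts a reaction energy by 3.3 kcal/mol and the difference within a pair by 0.5 kcal/mol, median sizes; in eight pairs out of ten the difference changes by at most 0.9 kcal/mol; ranking is possible in the gas phase for 235 pairs: in the conductor-like model of toluene the ranking comes out the same in 218, opposite in none, too close to call in 17; this pair was itself counted for the class. For one more pair from the class, no correction is applied: the difference in the gas phase is taken over in the conductor-like model of toluene, and eight times out of ten that misses by 0.9 kcal/mol or less; the lower member stays the lower in 218 of 235 pairs that can be ranked; a difference changes by 0.5 kcal/mol in the median, a reaction energy on its own shifts by 3.3 kcal/mol: at least twice as much; the accuracy of the continuum model is not what these counts test. Carried over unchanged, this pair's difference would be off by 0.7 kcal/mol, within the 0.9 kcal/mol allowed; the acetyl member stays the lower member, in the gas phase and in the conductor-like model of toluene.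

How often such an estimate holds was counted on some computed cases of the class; for further cases it may hold less often.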